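Of the two carbon-carbon bonds this step has to make, which one comes first? Let us put the structures on the board: `O=[C:2]=[C:8](F)F.C[C:3]#[C:9]c1ccco1>>C[C:3]1=[C:9](c2ccco2)[C:2](=O)[C:8]1(F)F`. As drawn, from left to right, this step is a [2+2] cycloaddition of a ketene with an alkyne to a cyclobutenone. Partner A is `O=[C:2]=[C:8](F)F`, which bears C2 and C8, and partner B is `C[C:3]#[C:9]c1ccco1`, which bears C3 and C9.

We read off the drawing. In partner A, C2 carries the oxygen and C8 carries two fluorines. In partner B, C3 carries a methyl group and C9 carries the furan ring. Two bonds form, C8-C3 and C2-C9. C8-C2 drops to a single bond. The triple bond C9-C3 ends up as the double bond of the ring. The product holds a four-membered ring.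

Several things are open on the board. How far has each new bond come at the transition state? Is there a stopping place on the way? Which partner gives electrons? And how high is the climb?

We begin with the geometry. The optimised transition state has lengths of 2.77 Å for C8-C3 and 1.96 Å for C2-C9 at the transition state. Which of the two has come further? For that we need a measure: by bond order is meant the Wiberg bond order in the IAO basis, by charge the IAO charge, at B3LYP-D3(BJ)/def2-SVP. Here we count a C2-C9 bond order of 0.35 at the transition state and a C8-C3 bond order of 0.08. The bonds of the starting molecules show a C8-C2 bond order of 1.49 and a C9-C3 bond order of 2.30. The two forming bonds have made 21% of their change in bond order on average, and the saddle point is early.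

Now the sequence of events along the whole path. Along the path C2-C9 changes before C8-C3. Does anything stop on the way? The path runs in two stages through a single transition state, with no minimum between them.

Which partner gives the electrons? We look at the frontier orbitals of the separate molecules, and the gap from the HOMO of partner B to the LUMO of partner A at B3LYP-D3(BJ)/def2-SVP, 3.1 eV, is smaller than the gap from the HOMO of partner A to the LUMO of partner B at B3LYP-D3(BJ)/def2-SVP, 6.0 eV. In the calculation, partner B has given up 0.24 e of charge at the transition state. On C2 we read a charge of 0.33 e on C2 at the reactant end of the path and a charge of 0.26 e on C2 at the transition state.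

How high is the climb, then? Energies are given in electronic energy at ωB97M-V/def2-TZVP//B3LYP-D3(BJ)/def2-SVP in the gas phase and a barrier is counted from the separated molecules, unless something else is named. The calculation gives a barrier of 6.3 kcal/mol at ωB97M-V/def2-TZVP//B3LYP-D3(BJ)/def2-SVP in the gas phase, in electronic energy, above the separated molecules. And where does the step end? It ends with a -77.6 kcal/mol reaction energy at ωB97M-V/def2-TZVP//B3LYP-D3(BJ)/def2-SVP in the gas phase, in electronic energy, between the separate, relaxed molecules of the two sides.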